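Which groups sit on the reacting atoms of `[H]/N=[C:9]1/C=N[C:5](C)([O:3]C)[O:2]1>>[H]/N=[C:9](/C=N\[C:5](C)=[O:2])[O:3]C`? The steps of its class are taken from two public data sets and computed anew: those in which the same pattern of bonds between the same elements forms, breaks and changes in order.

What surrounds C5 in the reactant `[H]/N=[C:9]1/C=N[C:5](C)([O:3]C)[O:2]1`? C5 has four single bonds: to the ring oxygen O2, to the ring nitrogen, to a methyl group and to O3, the oxygen of a methoxy group. Two oxygens and one nitrogen therefore stand on this carbon.

What surrounds C9? It has a single bond to O2 and another to a ring carbon that bears one hydrogen. A double bond joins it to a nitrogen outside the ring, and that nitrogen carries one hydrogen. The ring carbon has a double bond to the ring nitrogen.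

How are these atoms linked? The molecule is neutral and holds one ring of five atoms: C9, the carbon with its hydrogen, the ring nitrogen, C5 and O2. O2 bridges C5 and C9 inside this ring. O3 stands outside the ring, bonded to C5 and to its methyl group, and it has no bond to C9.

Which bonds change? C5-O3 breaks and C9-O3 forms, so the methoxy group passes from C5 to C9. C9-O2 breaks, which opens the ring, and C5-O2 rises to a double bond. At the saddle point the reacting atoms form a ring of four atoms.

What is new in the product `[H]/N=[C:9](/C=N\[C:5](C)=[O:2])[O:3]C`? It is an open chain with an acetyl group on the former ring nitrogen, with O2 as its carbonyl oxygen, and C9 now bears the methoxy group beside its imine nitrogen.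

The geometries come from B3LYP-D3(BJ)/def2-SVP; the barriers, electronic energies in the gas phase, count from the minimum at the reactant end of the path. -1.3 kcal/mol: by so much this step's barrier moves from B3LYP/def2-SVP, 67.8 kcal/mol, to B3LYP-D3(BJ)/def2-SVP, 66.5 kcal/mol. Its class, 112 steps computed alike, has a median of -0.7 kcal/mol for that change, with eight of ten from -1.5 kcal/mol to -0.1 kcal/mol: this step lies inside that span. For a next step of this class computed alike: add the class's median to the barrier at B3LYP/def2-SVP and allow for 0.8 kcal/mol: in eight of ten or more of these steps the sum lay that near the barrier at B3LYP-D3(BJ)/def2-SVP. This step's own sum, 67.1 kcal/mol, misses its barrier at B3LYP-D3(BJ)/def2-SVP by 0.6 kcal/mol: within the allowance; without the median added the miss is 1.3 kcal/mol; this step is one of the 112 steps counted.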